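Read as drawn, `C[C:9](C)=[N+:2]=[N-:8]` carries two methyl groups on its carbon end, C9. That carbon is bonded to N2, and N2 is bonded to the terminal N8. Its partner, `C[C:3]#[C:1]c1cccnc1`, has a triple bond between C3 and C1. C3 bears a methyl group and C1 bears the pyridine ring. Each alkyne carbon thus carries one substituent, a methyl group on one and a ring on the other.

Two pairings are open to these atoms. Path 1 is `C[C:9](C)=[N+:2]=[N-:8].C[C:3]#[C:1]c1cccnc1>>C[C:9]1(C)[N:2]=[N:8][C:1](c2cccnc2)=[C:3]1C`: C9-C3 forms and N8-C1 forms, and the pyridine ring ends up on the carbon bonded to N8. Path 2 is `C[C:9](C)=[N+:2]=[N-:8].C[C:3]#[C:1]c1cccnc1>>C[C:9]1(C)[N:2]=[N:8][C:3](C)=[C:1]1c1cccnc1`: C9-C1 forms and N8-C3 forms, and the pyridine ring ends up on the carbon bonded to C9. Each product holds a ring of five atoms, made of C9, N2, N8, C1 and C3. In both products C1 and C3 are joined by a double bond, N2 and N8 are joined by a double bond, C9-N2 has dropped from a double to a single bond, and C9 keeps its two methyl groups. The two paths differ only in which alkyne carbon meets C9 and which meets N8.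

The forecaster reasoned that the two methyl groups should make C9 the nucleophilic end of the dipole. It reasoned that the filled orbital of the dipole should meet the empty orbital of the alkyne. The forecaster expected that empty orbital to have its larger lobe on C3, with the pyridine ring shrinking the lobe on C1. The forecaster thought that the electron-poor ring should strengthen this polarization. It reasoned that C9 should then bond to C3 and N8 to C1, the connectivity of path 1. The forecaster judged that C9 would have a freer approach to the methyl-bearing C3 than to the ring-bearing C1. The forecaster expected that path 1 would have the lower barrier. The forecaster guessed a size for the gap too.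

What follows is electronic energy at ωB97M-V/def2-TZVP on geometries from B3LYP-D3(BJ)/def2-SVP in the gas phase, with each barrier counted from the separated molecules, wherever nothing else is named. The blind forecast that path 1 would have the lower barrier does not hold: the barrier in electronic energy above the separated molecules at ωB97M-V/def2-TZVP//B3LYP-D3(BJ)/def2-SVP in the gas phase on path 1, 14.5 kcal/mol, is higher than that on path 2, 12.5 kcal/mol. As for the size of the gap, the blind forecast of 2.5 kcal/mol for the gap by which path 1 would lie below the other, both barriers taken in electronic energy above the separated molecules at ωB97M-V/def2-TZVP//B3LYP-D3(BJ)/def2-SVP in the gas phase, came out 4.5 kcal/mol too large. Path 2 is favoured over path 1, of the paths computed, and the barrier in electronic energy above the separated molecules at ωB97M-V/def2-TZVP//B3LYP-D3(BJ)/def2-SVP in the gas phase of path 1 lies 2.0 kcal/mol above that of path 2.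

Which features of the two transition states can be set side by side? The charges are IAO charges and the bond orders are of Wiberg's kind, in the IAO basis, at B3LYP-D3(BJ)/def2-SVP. In each transition state the reacting atoms form a ring of five atoms. The transition state is early in both paths, and the two paths are about the same in the mean share of their change in bond order that the two forming bonds have made, the charge on C9 and the charge on N8, all at the transition state.

Next comes the balance between the two new bonds in each path, and the synchronicity at the transition state of path 2, 0.98, is larger than that at the transition state of path 1, 0.83. Taking path 2 by its labels, at the transition state of path 2, N8-C3 and C9-C1 are about equally far along.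

Charges come next, taken atom by atom for each path. The alkyne carbons C1 and C3 carry a charge of -0.12 e on C1 at the transition state of path 2 and a charge of -0.03 e on C3. The same two atoms, in the same sequence, carry a charge of -0.09 e on C1 at the transition state of path 1 and a charge of -0.07 e on C3.

Turning from the saddle points to the two products, the reaction energy in electronic energy between the separate, relaxed molecules of the two sides at ωB97M-V/def2-TZVP//B3LYP-D3(BJ)/def2-SVP in the gas phase on path 2, -58.5 kcal/mol, and that on path 1, -59.4 kcal/mol, are about the same. For the method that supplied the geometries, the barrier in electronic energy above the separated molecules at B3LYP-D3(BJ)/def2-SVP in the gas phase on path 1, 11.7 kcal/mol, is higher than that on path 2, 9.6 kcal/mol.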